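`Fc1ccccc1/[C:6]([CH3:9])=[CH:3]/[CH:5]=[O:8]`

C6 carries a fluorinated aryl ring and the methyl group C9, and a double bond joins C6 to C3. C3 is bonded to C5, the carbon of an aldehyde group whose oxygen is O8. The methyl group and the carbonyl group stand cis across the C6-C3 double bond, and H9 is one of the three hydrogens on C9. The step as drawn is `Fc1ccccc1/[C:6]([CH3:9])=[CH:3]/[CH:5]=[O:8]>>Fc1ccccc1[C:6](=[CH2:9])/[CH:3]=[CH:5]\[OH:8]`. As drawn, from left to right, this step is a [1,5] sigmatropic shift of hydrogen from a methyl group, cis to the carbonyl group, to the oxygen of an enone or enal, giving a dienol. H9-O8 forms and H9-C9 breaks. C9-C6 and C3-C5 each rise to a double bond, while C6-C3 and C5-O8 each drop to a single bond.

From these structures one would expect H9 to move from C9 to O8 in one motion. The forecaster expected a single transition state and no intermediate. It reasoned that the two bond changes would run together. The forecaster reasoned that the dienol would give up a carbon-oxygen double bond for a carbon-carbon double bond and a hydroxyl group. It concluded that the dienol would lie above the enal in electronic energy. An uphill step should shift its transition state toward the product, so the forecaster judged the transition state late. The forecaster argued that the hydrogen must bridge the ring while the pi system reorganized, and that the uphill energy would add to the barrier.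

For the numbers that come, here the level is B3LYP-D3(BJ)/def2-SVP in the gas phase, energies are told in electronic energy and a barrier is measured from the minimum at the reactant end of the path, save where something else is named. The charges are IAO charges and the bond orders are of Wiberg's kind, in the IAO basis. H9 is the atom to follow, with its distances to O8 and to C9: 5% into the stretch of the path in which the bonds change, the electronic energy at B3LYP-D3(BJ)/def2-SVP in the gas phase stands at 9.6 kcal/mol above the minimum at the reactant end of the path; H9-O8 is 1.81 Å long (bond order 0.05), H9-C9 is 1.10 Å long (0.87).

In how many stages does the path run? The blind forecast that the path would run in one stage holds: the path runs in one stage. Where does the transition state lie? The transition state comes at 43% of the stretch of the path in which the bonds change. On its position by bond order, the blind forecast that the transition state would be late does not hold: the two forming and breaking bonds have made 53% of their change in bond order at the transition state, on average: by that measure (under 40% early, over 60% late) it is central; where it lies on the way, in per cent of the stretch, is another measure.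

Do H9-C9 and H9-O8 change together or one after the other? The blind forecast that the two bonds would change together along the path is left without a verdict here. At the transition state, H9-C9 and H9-O8 are about equally far along. Along the stretch, H9-O8 has made half of its change by 43% of the stretch of the path in which the bonds change, and H9-C9 has made half of its change by 41% of that stretch.

How high is the climb? The calculation gives a barrier that comes to 29.4 kcal/mol above the minimum at the reactant end of the path, in electronic energy at ωB97M-V/def2-TZVP//B3LYP-D3(BJ)/def2-SVP in the gas phase. The path itself carries a barrier that comes to 26.9 kcal/mol above the minimum at the reactant end of the path, in electronic energy at B3LYP-D3(BJ)/def2-SVP in the gas phase. The blind forecast of 38.0 kcal/mol for the barrier in electronic energy above the minimum at the reactant end of the path at B3LYP-D3(BJ)/def2-SVP in the gas phase was 11.1 kcal/mol too high.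

Next along the path come H9-O8 and H9-C9 once more: 49% into the stretch of the path in which the bonds change, the electronic energy at B3LYP-D3(BJ)/def2-SVP in the gas phase stands at 25.6 kcal/mol above the minimum at the reactant end of the path; H9-O8 is 1.15 Å long (bond order 0.54), H9-C9 is 1.49 Å long (0.31). From the point at 49% of that stretch the energy has 15.4 kcal/mol yet to fall to the minimum at the product end of the path. The step has a reaction energy that comes to 10.2 kcal/mol between the minima at the two ends of the path, in electronic energy at B3LYP-D3(BJ)/def2-SVP in the gas phase.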